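The bonds to be made in `O=c1o[cH:6][cH:8][cH:1][cH:3]1.N#Cc1ccc([CH:7]=[CH2:5])cc1>>N#Cc1ccc([C@@H:7]2[C@@H:6]3OC(=O)[C@@H:3]([CH:1]=[CH:8]3)[CH2:5]2)cc1` are C3-C5 and C6-C7, and the drawn product shows no bond broken outright. Four further bonds change their order. C5-C7, the vinyl double bond of `[CH2:5]=[CH:7]c1ccc(C#N)cc1`, drops to a single bond. In the six-membered ring of `O=c1[cH:3][cH:1][cH:8][cH:6]o1`, C3-C1 and C8-C6 each drop to a single bond, while C1-C8 rises to a double bond. The new bonds join the methylene end C5 to C3, the ring carbon attached to the carbonyl carbon, and C7, which carries the cyano-substituted benzene ring, to C6, the ring carbon attached to the ring oxygen. The atoms C3, C5, C7, C6, C8 and C1 then form a new six-membered carbon ring, bridged by the ester group between C3 and C6.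

The step drawn here, read from left to right, is a Diels-Alder reaction of a 2-pyrone with an alkene.

The saddle point and the minima on both sides of it were optimised at B3LYP-D3(BJ)/def2-SVP, and every other level named below is a single point on those geometries. How high does the saddle point stand above the separated molecules? How far does that number differ from level to level, and how far does the reaction energy differ? The level is B3LYP-D3(BJ)/def2-SVP in the gas phase and the energies are given in electronic energy, unless something else is named; a barrier is counted from the separated molecules.

The calculation arrives at a 14.8 kcal/mol barrier in electronic energy above the separated molecules at B3LYP-D3(BJ)/def2-SVP in the gas phase. Next comes a 16.4 kcal/mol barrier in electronic energy above the separated molecules at M06-2X/6-311+G(d,p)//B3LYP-D3(BJ)/def2-SVP in the gas phase. Beside it stands a 19.9 kcal/mol barrier in electronic energy above the separated molecules at ωB97X-D/6-311+G(d,p)//B3LYP-D3(BJ)/def2-SVP in the gas phase. Then comes a 14.8 kcal/mol barrier in electronic energy above the separated molecules at PBE0-D3(BJ)/def2-TZVP//B3LYP-D3(BJ)/def2-SVP in the gas phase. Beside that stands a 19.2 kcal/mol barrier in electronic energy above the separated molecules at ωB97M-V/def2-TZVP//B3LYP-D3(BJ)/def2-SVP in the gas phase.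

Now the other end of the step, with the product set against the two reactants. The optimising level has a reaction energy of -22.9 kcal/mol in electronic energy between the separate, relaxed molecules of the two sides at B3LYP-D3(BJ)/def2-SVP in the gas phase. Next comes a reaction energy of -27.9 kcal/mol in electronic energy between the separate, relaxed molecules of the two sides at M06-2X/6-311+G(d,p)//B3LYP-D3(BJ)/def2-SVP in the gas phase, and then a reaction energy of -28.1 kcal/mol in electronic energy between the separate, relaxed molecules of the two sides at ωB97X-D/6-311+G(d,p)//B3LYP-D3(BJ)/def2-SVP in the gas phase. After these stands a reaction energy of -28.4 kcal/mol in electronic energy between the separate, relaxed molecules of the two sides at PBE0-D3(BJ)/def2-TZVP//B3LYP-D3(BJ)/def2-SVP in the gas phase, and then a reaction energy of -28.7 kcal/mol in electronic energy between the separate, relaxed molecules of the two sides at ωB97M-V/def2-TZVP//B3LYP-D3(BJ)/def2-SVP in the gas phase.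

Next come the shifts, in the same order as before. To begin with, in electronic energy in the gas phase, the change from B3LYP-D3(BJ)/def2-SVP to M06-2X/6-311+G(d,p)//B3LYP-D3(BJ)/def2-SVP raises the barrier, counted from the separated molecules, by 1.6 kcal/mol. Next, in electronic energy in the gas phase, the change from B3LYP-D3(BJ)/def2-SVP to ωB97X-D/6-311+G(d,p)//B3LYP-D3(BJ)/def2-SVP raises the barrier, counted from the separated molecules, by 5.1 kcal/mol. Then, in electronic energy in the gas phase, the change from B3LYP-D3(BJ)/def2-SVP to PBE0-D3(BJ)/def2-TZVP//B3LYP-D3(BJ)/def2-SVP moves the barrier, counted from the separated molecules, by 0.0 kcal/mol, which counts as about the same. Finally, in electronic energy in the gas phase, the change from B3LYP-D3(BJ)/def2-SVP to ωB97M-V/def2-TZVP//B3LYP-D3(BJ)/def2-SVP raises the barrier, counted from the separated molecules, by 4.4 kcal/mol.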